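`C/[N:5]=[N+:1](\C)[N-:9]c1ccccc1.FC(F)(F)[C:6]#[CH:3]>>C[N:5]1[N:1](C)[N:9](c2ccccc2)[CH:3]=[C:6]1C(F)(F)F`

`C/[N:5]=[N+:1](\C)[N-:9]c1ccc(F)cc1.FC(F)(F)[C:6]#[CH:3]>>C[N:5]1[N:1](C)[N:9](c2ccc(F)cc2)[CH:3]=[C:6]1C(F)(F)F`

One class holds both reactions shown: taken from left to right as drawn, either one is a 1,3-dipolar cycloaddition of an azimine to an alkyne.

The single change between the two structures is one ring position: where the phenyl member has a hydrogen on the ring carbon opposite the one bonded to N9, the 4-fluorophenyl member has a fluorine. That aryl ring stands on N9 on both sides of each reaction, and N9 is an atom whose bonds change. The changed group therefore sits directly on such an atom, while the fluorine itself stands further off, across the ring from N9. On the left-hand side of each reaction lie two separate molecules. One is the azimine, an open chain of three nitrogens, N5, N1 and N9, with a methyl group on N5 and another on N1; it is drawn with a double bond N5-N1, a positive charge on N1 and a negative charge on N9. The other is the alkyne, with the trifluoromethyl group on C6 and a hydrogen on C3. On the right-hand side lies one neutral molecule, a five-membered ring of N5, N1, N9, C3 and C6. Two bonds are new there, in both members: N5-C6 forms and N9-C3 forms. N5-N1 drops to a single bond, and C6-C3, a triple bond on the left, stands as a double bond in the ring. No pair of atoms bonded on the left-hand side is parted on the right-hand side.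

Only the level changes; the reaction energies stay electronic and in the gas phase; both reaction energies are defined alike: the difference between the separate, relaxed molecules of the two sides, with the left-hand side subtracted; a difference of 1.0 kcal/mol or less is too close to call; above that, the lower reaction energy is the more negative or less positive one; the structures of reactants and products were optimised once, at B3LYP-D3(BJ)/def2-SVP, and both levels use them. At B3LYP-D3(BJ)/def2-SVP the reaction energy of the phenyl member is -63.7 kcal/mol and that of the 4-fluorophenyl member -62.3 kcal/mol: a difference of 1.4 kcal/mol, and the phenyl member lies lower. The phenyl member has a reaction energy of -64.0 kcal/mol at ωB97M-V/def2-TZVP, the 4-fluorophenyl member one of -62.7 kcal/mol; the phenyl member's reaction energy is the lower of the two, by 1.3 kcal/mol. The difference, the 4-fluorophenyl member's reaction energy less the phenyl member's, is itself a reaction energy: that of a formal exchange, the 4-fluorophenyl member's reaction run forwards and the phenyl member's run backwards. The shifts from B3LYP-D3(BJ)/def2-SVP to ωB97M-V/def2-TZVP are -0.3 kcal/mol (the phenyl member) and -0.4 kcal/mol (the 4-fluorophenyl member); the difference between the two changes by 0.1 kcal/mol, from +1.4 kcal/mol to +1.3 kcal/mol. From 377 reactions of this class 570 pairs were formed and counted: signs aside, the median is 1.6 kcal/mol for a reaction energy's shift and 1.1 kcal/mol for a difference's change, and 2.0 kcal/mol bounds the change in eight pairs out of ten; for the 447 pairs that can be ranked at B3LYP-D3(BJ)/def2-SVP, the ranking at ωB97M-V/def2-TZVP is the same in 417, reversed in 1 and too close to call in 29; that count includes this pair. In the case of one more pair from this class, take the difference at ωB97M-V/def2-TZVP to be its value at B3LYP-D3(BJ)/def2-SVP: within 2.0 kcal/mol of that value eight times out of ten; in 417 of the 447 ranked pairs the lower member stays the same; one reaction energy alone shifts by 1.6 kcal/mol in the median, more than the 1.1 kcal/mol of a difference but short of double; the accuracy of either level is not what these counts test. This pair: a change of 0.1 kcal/mol in the difference, within the 2.0 kcal/mol that covers eight pairs in ten; the ranking is the same both times: the phenyl member lies lower at B3LYP-D3(BJ)/def2-SVP and at ωB97M-V/def2-TZVP.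

How often such an estimate holds was counted on some computed cases of the class; for further cases it may hold less often.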